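`C[N+:9](C)([C:3]1([CH3:6])CCCC1)[O-:4]`

The ring carbon C3 carries two groups beyond its two ring neighbours, a methyl carbon C6 and a positively charged nitrogen N9, in the step `C[N+:9](C)([C:3]1([CH3:6])CCCC1)[O-:4]>>C1CC[C:3](=[CH2:6])C1.C[N:9](C)[OH:4]`. The step drawn here, read from left to right, is a Cope elimination. C3 belongs to a five-membered carbocycle whose other four members are methylene groups, and it bears no hydrogen of its own. The four substituents on N9 are C3, two methyl groups and the oxygen O4. O4 bears a formal negative charge, which makes the reactant a neutral amine oxide with opposite formal charges on two bonded atoms. C6 carries three hydrogens, one of them named H6. Read along the bonds, the reacting atoms make up a chain O4, N9, C3, C6, H6, with the oxygen at one end and the hydrogen at the other. The two ring methylene groups next to C3 also carry hydrogens, but the step as drawn leaves them in place and takes its hydrogen from C6. The H6-C6 bond breaks, the C3-N9 bond breaks, and a new bond H6-O4 forms at the oxygen. C6-C3 rises to a double bond. The nitrogen-oxygen bond stands on both sides of the reaction, and the two methyl groups stay on N9. One molecule gives two: a cyclopentane ring with an exocyclic methylene group at C3, and a neutral hydroxylamine in which N9 bears two methyl groups and O4, and O4 bears the former H6. Neither product carries a formal charge. The geometries come from B3LYP-D3(BJ)/def2-SVP; the barriers, electronic energies in the gas phase, count from the reactant at its lowest located minimum. The barrier of this step: 32.1 kcal/mol at M06-2X/def2-TZVP; 31.2 kcal/mol at ωB97M-V/def2-TZVP; the move, -0.9 kcal/mol. Over 58 steps of the class, computed alike, that change has a median of -0.7 kcal/mol; its middle eight tenths run from -1.0 kcal/mol to 0.0 kcal/mol: this step lies inside that span. Add the class's median to a barrier at M06-2X/def2-TZVP: in eight of ten or more of these steps the sum lay within 0.7 kcal/mol of the barrier at ωB97M-V/def2-TZVP; on a next step of the class allow for as much. On this step itself 32.1 kcal/mol with the median added gives 31.4 kcal/mol, 0.2 kcal/mol from the 31.2 kcal/mol at ωB97M-V/def2-TZVP: within that allowance; without the median added the miss is 0.9 kcal/mol; this step is one of the 58 steps counted.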